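Question: for the addition of an ethane carbon-hydrogen bond across the carbon-nitrogen double bond of a hydroxyguanidine, what would one forecast from the structures alone, and what does the calculation give, item by item?

The forecaster could see the two drawn reactants, the drawn product, the list of bonds that change, and the level and medium asked for; it could see no energy, no length and no bond order. The labelled reaction is `C[CH3:6].N[C:5](N)=[N:7]O>>C[CH2:6][C:5](N)(N)[NH:7]O`. To fix the names, partner A is `C[CH3:6]`, which bears H6 and C6, and partner B is `N[C:5](N)=[N:7]O`, which bears C5 and N7. As drawn, C6-C5 forms, H6-N7 forms, C6-H6 breaks, and C5-N7 drops to a single bond. The reacting atoms C6, H6, N7 and C5 make up a ring of four atoms at the transition state.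

The forecaster reasoned that nothing assists the step and that a strong, unpolarised bond of the alkane has to be given up inside a small ring of poorly aligned bonds. It reasoned that the alkane has neither a lone pair nor a pi system to engage with its partner, so the barrier should be very large. The forecaster thought that the two amino groups on C5 would make N7 ready to take up H6 as something like a proton, and that they would make C5 a poor place for the incoming carbon. The forecaster judged the exchange of bonds to be roughly thermoneutral, so the transition state should lie near the midpoint of the path. It expected the new carbon-carbon contact to be still long there and the bond from C6 to H6 to be already considerably stretched.

Now the computed geometry. The optimised saddle point has C6-C5 at 2.59 Å at the transition state, against C6-C5 at 1.54 Å at the product end of the path. On this distance, the blind forecast of 2.20 Å for C6-C5 at the transition state came out 0.39 Å too short. The bond that is given up starts with C6-H6 at 1.10 Å at the reactant end of the path and reaches C6-H6 at 1.85 Å at the transition state. The forecast of 1.40 Å for C6-H6 came out 0.45 Å too short. The hydrogen is found with H6-N7 at 1.11 Å.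

Next the height of the saddle point. As a convention, energies are given in electronic energy at ωB97M-V/def2-TZVP//B3LYP-D3(BJ)/def2-SVP in the gas phase, unless something else is named, and a barrier is counted from the separated molecules. With one other functional on the same structures the calculation yields a barrier in electronic energy above the separated molecules at M06-2X/def2-TZVP//B3LYP-D3(BJ)/def2-SVP in the gas phase that comes to 81.6 kcal/mol. The reference value is a barrier in electronic energy above the separated molecules at ωB97M-V/def2-TZVP//B3LYP-D3(BJ)/def2-SVP in the gas phase that comes to 80.0 kcal/mol. For this quantity, the blind forecast of 75.0 kcal/mol for the barrier in electronic energy above the separated molecules at ωB97M-V/def2-TZVP//B3LYP-D3(BJ)/def2-SVP in the gas phase came out 5.0 kcal/mol too low.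

What remains is how far the bonds have come. In what follows, by bond order is meant the Wiberg bond order in the IAO basis, by charge the IAO charge, at B3LYP-D3(BJ)/def2-SVP. In these terms C6-H6 stands at 78% of its change in bond order at the transition state, and H6-N7 stands at 68% of its change in bond order. For the carbon-carbon bond, C6-C5 stands at 13% of its change in bond order. Over the set, on average the three forming and breaking bonds stand at 53% of their change in bond order. Regarding the place of the saddle point on the path, the blind forecast that the transition state would be central holds: this is a central transition state.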